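Question: for the addition of `C#[N+][O-]` to `C=C(C)C`, what does "the barrier" amount to once its starting point, level and medium are named?

Read the structures as drawn. In `[CH:1]#[N+:5][O-:7]` the carbon C1 carries one hydrogen and is joined to the positively charged N5, which bears the negatively charged O7. In `C[C:3](C)=[CH2:6]` the carbon C3 carries two methyl groups, and C6 is a plain methylene end. The product `C[C:3]1(C)[O:7][N:5]=[CH:1][CH2:6]1` is a ring of five atoms. To reach it, C1-C6 forms and O7-C3 forms in the same step. C1-N5 drops to a double bond, and C6-C3 drops to a single bond.

From the structures alone, the forecaster reasoned that the two methyl groups on C3 push electrons into the alkene and should ease the addition. It thought that the same groups would get in the way where oxygen meets C3, so that the benefit should be partly offset. The dipole was thought to be small and open to attack, so a moderate climb was expected. For the reaction energy the forecaster argued that two pi bonds are traded for two sigma bonds, which should release much energy. It reasoned that the ring and the loss of the linear dipole's delocalisation would take some of that back.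

A convention comes before any value: unless something else is named, an energy here is an electronic energy at ωB97M-V/def2-TZVP on geometries from B3LYP-D3(BJ)/def2-SVP in the gas phase, and a barrier is counted from the separated molecules. On these terms the saddle point stands at a barrier of 14.3 kcal/mol in electronic energy above the separated molecules at ωB97M-V/def2-TZVP//B3LYP-D3(BJ)/def2-SVP in the gas phase. Concerning this height, the blind forecast of 11.0 kcal/mol for the barrier in electronic energy above the separated molecules at ωB97M-V/def2-TZVP//B3LYP-D3(BJ)/def2-SVP in the gas phase was 3.3 kcal/mol too low. The product side closes the step with a -51.3 kcal/mol reaction energy in electronic energy between the separate, relaxed molecules of the two sides at ωB97M-V/def2-TZVP//B3LYP-D3(BJ)/def2-SVP in the gas phase. The blind forecast of -48.0 kcal/mol for the reaction energy in electronic energy between the separate, relaxed molecules of the two sides at ωB97M-V/def2-TZVP//B3LYP-D3(BJ)/def2-SVP in the gas phase was 3.3 kcal/mol too high.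

Now the starting point of the count. The two partners can form a complex, and from there the calculation finds a barrier of 17.5 kcal/mol in electronic energy above the complex of the two partners at ωB97M-V/def2-TZVP//B3LYP-D3(BJ)/def2-SVP in the gas phase. At the level of the geometries themselves, counted from the complex of the two partners the barrier in electronic energy at B3LYP-D3(BJ)/def2-SVP in the gas phase is 4.7 kcal/mol higher than counted from the separated molecules. The depth of the complex is no sharp number here: in a double-zeta basis close partners borrow each other's basis functions, and that lowers both the complex and the transition state by a few kcal/mol against the separated molecules.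

Next the level of theory, with the geometries unchanged: the barrier in electronic energy above the separated molecules in the gas phase, always with the saddle point and the minima on both sides as optimised at B3LYP-D3(BJ)/def2-SVP, comes to 9.6 kcal/mol at B3LYP-D3(BJ)/def2-SVP, 13.0 kcal/mol at B3LYP/6-31G(d), 14.2 kcal/mol at M06-2X/6-311+G(d,p), 13.4 kcal/mol at ωB97X-D/def2-SVP and 14.3 kcal/mol at ωB97M-V/def2-TZVP. As for the shifts, set against B3LYP-D3(BJ)/def2-SVP, B3LYP/6-31G(d)//B3LYP-D3(BJ)/def2-SVP raises the barrier, counted from the separated molecules, by 3.4 kcal/mol, both in electronic energy in the gas phase. Likewise, set against B3LYP-D3(BJ)/def2-SVP, ωB97X-D/def2-SVP//B3LYP-D3(BJ)/def2-SVP raises the barrier, counted from the separated molecules, by 3.8 kcal/mol, both in electronic energy in the gas phase. For the remaining functional, set against B3LYP-D3(BJ)/def2-SVP, M06-2X/6-311+G(d,p)//B3LYP-D3(BJ)/def2-SVP raises the barrier, counted from the separated molecules, by 4.6 kcal/mol, both in electronic energy in the gas phase.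

Finally the medium. With the polar solvent, going from the gas phase to a conductor-like polarizable continuum model of acetonitrile at B3LYP-D3(BJ)/def2-SVP, in electronic energy, raises the barrier, counted from the separated molecules, by 1.6 kcal/mol, and going from the gas phase to the SMD (solvation model based on density) continuum model of acetonitrile at B3LYP-D3(BJ)/def2-SVP, in electronic energy, raises the barrier, counted from the separated molecules, by 1.1 kcal/mol. With the other solvent, going from the gas phase to a conductor-like polarizable continuum model of toluene at B3LYP-D3(BJ)/def2-SVP, in electronic energy, moves the barrier, counted from the separated molecules, by 0.9 kcal/mol, which counts as about the same, and going from the gas phase to the SMD (solvation model based on density) continuum model of toluene at B3LYP-D3(BJ)/def2-SVP, in electronic energy, moves the barrier, counted from the separated molecules, by 0.8 kcal/mol, which counts as about the same.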